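At the reactant end of the path the ylide stands with every bond as drawn on the left: `C/[C:2]([CH3:1])=[S+:7]/[C-:8](C#N)C#N>>C[C:2](=[CH2:1])[S:7][CH:8](C#N)C#N`. The step drawn here, read from left to right, is a 1,4-shift of a hydrogen in a thiocarbonyl ylide, from an alkyl group on one ylide carbon to the other ylide carbon, giving a vinyl sulfide.

On the left, C2 carries two methyl groups and a double bond to S7, and S7 bears a formal positive charge. On its other side S7 is joined to C8, which bears a formal negative charge and two cyano groups. C1 is the carbon of one of those methyl groups, and H1 is one of its three hydrogens. On the right, C8 holds the former H1 and both cyano groups, S7 and C8 carry no formal charge, and C1 is a methylene end. S7 stays bonded to both C2 and C8 in the two drawings, the second methyl group stays on C2, and neither side holds a ring.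

C1, C2, S7 and C8 form a chain of four atoms, with H1 leaving one end of it and arriving at the other. H1-C1 breaks and H1-C8 forms. As drawn, C1-C2 rises to a double bond and C2-S7 drops to a single bond.

Two conventions apply to everything said about H1 from here on. Energies are given in electronic energy at B3LYP-D3(BJ)/def2-SVP in the gas phase, unless something else is named, and a barrier is counted from the minimum at the reactant end of the path. Bond orders are Wiberg bond orders in the IAO basis.

The atoms to watch are H1, C1 and C8. How long are H1-C8 and H1-C1 on the climb, and how high is the energy there? 8% into the stretch of the path in which the bonds change, the electronic energy at B3LYP-D3(BJ)/def2-SVP in the gas phase stands at 10.3 kcal/mol above the minimum at the reactant end of the path; H1-C8 is 2.10 Å long (bond order 0.05), H1-C1 is 1.12 Å long (0.86).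

Between C1 and C8, H1 passes a saddle point. Where does the transition state lie? The transition state lies at 49% of the stretch of the path in which the bonds change.

How high does the path climb to it? The climb comes out as a 22.0 kcal/mol barrier in electronic energy above the minimum at the reactant end of the path at B3LYP-D3(BJ)/def2-SVP in the gas phase. Beside it stands a 22.3 kcal/mol barrier in electronic energy above the minimum at the reactant end of the path at ωB97M-V/def2-TZVP//B3LYP-D3(BJ)/def2-SVP in the gas phase.

How far have the bond changes come at the transition state? Judged by how far the bond changes have come at the transition state, 46% on average (under 40% early, over 60% late), the transition state is central; the per cent of the stretch says where it lies on the way, which is another measure.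

Two bonds to H1 are in play, H1-C1 and H1-C8. Do they change together or one after the other? Along the path H1-C1 and H1-C8 change together. The path has a single stage.

What do H1-C8 and H1-C1 look like on the far side of the transition state? 96% into the stretch of the path in which the bonds change, the electronic energy at B3LYP-D3(BJ)/def2-SVP in the gas phase stands at 0.7 kcal/mol above the minimum at the reactant end of the path; H1-C8 is 1.11 Å long (bond order 0.82), H1-C1 is 2.00 Å long (0.04). The point at 96% of that stretch is not the path's end: its energy stands 11.5 kcal/mol above the minimum at the product end of the path. The calculation arrives at a reaction energy of -10.8 kcal/mol in electronic energy between the minima at the two ends of the path at B3LYP-D3(BJ)/def2-SVP in the gas phase.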